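Student: How much does the barrier of this step differ from one level of theory to another?

Tutor: Start with the step as drawn, `C[CH:4]=[N+:2]=[N-:7].Clc1ccccc1C[C:8]#[CH:9]>>C[C@@H:4]1[N:2]=[N:7][C:8](Cc2ccccc2Cl)=[CH:9]1`, and read off the groups on the reacting atoms. C4 carries a methyl group and one hydrogen, and it is joined to N2, which is joined to the terminal N7. In the other molecule, C9 is the terminal carbon with its hydrogen. Its neighbour C8 carries a methylene group, and that methylene leads to a benzene ring with a chlorine on the adjacent ring carbon. Two bonds form, C4-C9 and N7-C8. C4-N2 drops to a single bond, and C9-C8, drawn triple on the left, is drawn double on the right. As drawn, from left to right, this step is a 1,3-dipolar cycloaddition of a diazo compound to an alkyne.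

At the saddle point the reacting atoms form a ring of five atoms. That saddle point and the minima on both sides were optimised at B3LYP-D3(BJ)/def2-SVP, and every other level here is a single point on those geometries. What barrier does each level give? And how far does each one stand from the figure at the geometry's own level?

What follows is electronic energy at B3LYP-D3(BJ)/def2-SVP in the gas phase, with each barrier counted from the separated molecules, wherever nothing else is named. The starting figure is a barrier that comes to 11.6 kcal/mol in electronic energy above the separated molecules at B3LYP-D3(BJ)/def2-SVP in the gas phase. The first single point yields a barrier that comes to 17.5 kcal/mol in electronic energy above the separated molecules at B3LYP/def2-SVP//B3LYP-D3(BJ)/def2-SVP in the gas phase. A second, with a different basis set, brings a barrier that comes to 10.2 kcal/mol in electronic energy above the separated molecules at B3LYP-D3(BJ)/6-31G(d)//B3LYP-D3(BJ)/def2-SVP in the gas phase. A third, with a different functional and a different basis set, arrives at a barrier that comes to 14.9 kcal/mol in electronic energy above the separated molecules at ωB97X-D/6-311+G(d,p)//B3LYP-D3(BJ)/def2-SVP in the gas phase.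

Now the whole step, from the two reactants to the product. The geometry's own level has a reaction energy that comes to -57.7 kcal/mol in electronic energy between the separate, relaxed molecules of the two sides at B3LYP-D3(BJ)/def2-SVP in the gas phase. The first single point has a reaction energy that comes to -50.9 kcal/mol in electronic energy between the separate, relaxed molecules of the two sides at B3LYP/def2-SVP//B3LYP-D3(BJ)/def2-SVP in the gas phase. The second has a reaction energy that comes to -61.3 kcal/mol in electronic energy between the separate, relaxed molecules of the two sides at B3LYP-D3(BJ)/6-31G(d)//B3LYP-D3(BJ)/def2-SVP in the gas phase. The third has a reaction energy that comes to -60.8 kcal/mol in electronic energy between the separate, relaxed molecules of the two sides at ωB97X-D/6-311+G(d,p)//B3LYP-D3(BJ)/def2-SVP in the gas phase.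

Back to the barrier, to take your question directly, level by level in the same order. For the first single point, set against B3LYP-D3(BJ)/def2-SVP, B3LYP/def2-SVP//B3LYP-D3(BJ)/def2-SVP raises the barrier, counted from the separated molecules, by 5.9 kcal/mol; both barriers are in electronic energy in the gas phase. For the second, set against B3LYP-D3(BJ)/def2-SVP, B3LYP-D3(BJ)/6-31G(d)//B3LYP-D3(BJ)/def2-SVP lowers the barrier, counted from the separated molecules, by 1.4 kcal/mol; both barriers are in electronic energy in the gas phase. For the third, set against B3LYP-D3(BJ)/def2-SVP, ωB97X-D/6-311+G(d,p)//B3LYP-D3(BJ)/def2-SVP raises the barrier, counted from the separated molecules, by 3.3 kcal/mol; both barriers are in electronic energy in the gas phase.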